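`C[C:3]1=[C:5](c2c(F)c(F)c(F)c(F)c2F)[CH2:6][O:8][S@@:1](=O)[CH2:4]1>>C[C:3]([C:5](c1c(F)c(F)c(F)c(F)c1F)=[CH2:6])=[CH2:4].O=[S:1]=[O:8]`

`COC(=O)[C:5]1=[C:3](C)[CH2:4][S@:1](=O)[O:8][CH2:6]1>>COC(=O)[C:5]([C:3](C)=[CH2:4])=[CH2:6].O=[S:1]=[O:8]`

As drawn, from left to right, either reaction is a retro-hetero-Diels-Alder loss of sulfur dioxide from a sultine to a diene.

What stays the same in both: a six-membered ring running C3, C5, C6, O8, S1, C4 and back to C3. C3 and C5 share the ring's one double bond, C3 carries a methyl group, and C4 and C6 are both methylene carbons. S1 is bonded to C4 and O8 and also carries a second oxygen outside the ring.

Two bonds break in both reactions, C4-S1 and C6-O8, and no bond forms between atoms that were apart. C3-C5 drops to a single bond. C4-C3 rises to a double bond. C5-C6 rises to a double bond. O8-S1 rises to a double bond.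

The one group that is changed sits on C5. The pentafluorophenyl member has a benzene ring there, attached through one carbon, with fluorine on each of the other five. The methoxycarbonyl member has a methyl ester there, attached through its carbonyl carbon. C5 breaks no bond of its own, but it is a ring atom of the reacting set, and it stands directly next to C6, one end of the breaking C6-O8.

Products: sulfur dioxide from S1, O8 and the second oxygen, plus a diene with the chain C4, C3, C5, C6, the methyl group on C3 and the varied group on C5.

The two barriers have the same kind of zero: the reactant at its lowest located minimum; the barriers are given at B3LYP-D3(BJ)/def2-SVP, in the gas phase, all of them; both kinds of energy rest on the geometries computed at B3LYP-D3(BJ)/def2-SVP, and the harmonic frequencies are computed there too; no lower barrier is named where the two lie within 1.0 kcal/mol; zero-point-corrected means that the zero-point energy of the harmonic vibrations is added to the electronic energy.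

The barriers in electronic energy are 22.8 kcal/mol for the pentafluorophenyl member and 18.9 kcal/mol for the methoxycarbonyl member; the gap is 3.9 kcal/mol, and the lower barrier is the methoxycarbonyl member's.

In the zero-point-corrected energy the barrier is 20.7 kcal/mol for the pentafluorophenyl member and 17.3 kcal/mol for the methoxycarbonyl member; the gap is 3.4 kcal/mol, and the lower barrier is the methoxycarbonyl member's.

Going from electronic energy to the zero-point-corrected energy, the barrier of the pentafluorophenyl member moves by -2.1 kcal/mol, that of the methoxycarbonyl member by -1.6 kcal/mol; the methoxycarbonyl member's barrier less the pentafluorophenyl member's makes a gap of -3.9 kcal/mol before the change and of -3.4 kcal/mol after, a move of 0.5 kcal/mol.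

For the 306 pairs counted in this class, which 266 reactions make up, barriers move by 1.7 kcal/mol in the median, gaps by 0.1 kcal/mol, each taken without its sign; in eight of ten pairs the gap moves by 0.2 kcal/mol at most; where the gap is called in electronic energy, in 158 pairs, the order holds in the zero-point-corrected energy in 156, turns in none and is too close to call in 2; this pair is among those counted.

When a further pair of the class is taken up, what the gap is in electronic energy serves as the estimate in the zero-point-corrected energy, and eight of ten stay within 0.2 kcal/mol of that; a single barrier is another matter: its median move, 1.7 kcal/mol, is at least twice the gap's, 0.1 kcal/mol; the 0.2 kcal/mol comes from the spread of the gaps' moves and says nothing of the error of the harmonic treatment.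

This pair's gap moves by 0.5 kcal/mol, beyond the allowance of 0.2 kcal/mol; the methoxycarbonyl member has the lower barrier in electronic energy and in the zero-point-corrected energy alike: the order holds.

How often such an estimate holds was counted on some computed cases of the class; for further cases it may hold less often.

The members are compared by their exo transition states, and the endo ones are left out.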